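A: On the left of `C/[C:4](=[S+:1]/[CH2-:2])[CH3:7]>>C[C:4]([S:1][CH3:2])=[CH2:7]`, S1 carries the formal positive charge and the methylene carbon C2 bonded to it carries the formal negative charge. S1 is double-bonded to C4, which bears two methyl groups; C7 is one of them, and H7 is bonded to C7.

B: Which bonds must change?

A: H7-C2 forms and H7-C7 breaks. C7-C4 rises to a double bond, and C4-S1 drops to a single bond.

The step drawn here, read from left to right, is a 1,4-shift of a hydrogen in a thiocarbonyl ylide, from an alkyl group on one ylide carbon to the other ylide carbon, giving a vinyl sulfide.

B: How high is the barrier, which numbers can stand for it, and from where is each one counted?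

A: Start with the convention. Unless something else is named, an energy here is an electronic energy at ωB97M-V/def2-TZVP on geometries from B3LYP-D3(BJ)/def2-SVP in the gas phase, and a barrier is counted from the reactant at its lowest located minimum. The calculation gives a 19.0 kcal/mol barrier in electronic energy above the reactant at its lowest located minimum at ωB97M-V/def2-TZVP//B3LYP-D3(BJ)/def2-SVP in the gas phase.

B: What comes next?

A: Zero-point energy is the vibrational energy that a molecule keeps even in its lowest vibrational state. Including that term gives a 17.2 kcal/mol barrier in electronic energy with zero-point energy above the reactant at its lowest located minimum at ωB97M-V/def2-TZVP//B3LYP-D3(BJ)/def2-SVP in the gas phase.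

B: And enthalpy?

A: Enthalpy brings a 16.4 kcal/mol barrier in enthalpy above the reactant at its lowest located minimum at ωB97M-V/def2-TZVP//B3LYP-D3(BJ)/def2-SVP in the gas phase.

B: Free energy?

A: The harmonic treatment gives an 18.2 kcal/mol barrier in free energy (harmonic, 1 atm) above the reactant at its lowest located minimum at ωB97M-V/def2-TZVP//B3LYP-D3(BJ)/def2-SVP in the gas phase.

B: And the low modes?

A: Treating them after Grimme gives an 18.0 kcal/mol barrier in free energy (low modes after Grimme, 1 atm) above the reactant at its lowest located minimum at ωB97M-V/def2-TZVP//B3LYP-D3(BJ)/def2-SVP in the gas phase.

B: Now the standard state.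

A: The molar standard state brings an 18.2 kcal/mol barrier in free energy (harmonic, 1 M) above the reactant at its lowest located minimum at ωB97M-V/def2-TZVP//B3LYP-D3(BJ)/def2-SVP in the gas phase. Its partner with the Grimme treatment is an 18.0 kcal/mol barrier in free energy (low modes after Grimme, 1 M) above the reactant at its lowest located minimum at ωB97M-V/def2-TZVP//B3LYP-D3(BJ)/def2-SVP in the gas phase.

B: From which point does the count start?

A: Every barrier up to here starts from the reactant at its lowest located minimum.

B: And the minimum at the reactant end of the path?

A: That starting point carries a 19.0 kcal/mol barrier in electronic energy above the minimum at the reactant end of the path at ωB97M-V/def2-TZVP//B3LYP-D3(BJ)/def2-SVP in the gas phase.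

B: Where does the step lead?

A: It leads to `C=C(C)SC`. The step has a reaction energy of -37.7 kcal/mol in electronic energy between the minima at the two ends of the path at ωB97M-V/def2-TZVP//B3LYP-D3(BJ)/def2-SVP in the gas phase. It also has a reaction energy of -36.9 kcal/mol in electronic energy between the minima at the two ends of the path at B3LYP-D3(BJ)/def2-SVP in the gas phase.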